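Which bonds are broken and made in `C[c:5]1[n:6][n:9](-c2ccccc2)[c:2](=O)[o:8]1>>C[C:5]#[N+:6][N-:9]c1ccccc1.O=[C:2]=[O:8]`, read from left to right?

The step drawn here, read from left to right, is a loss of carbon dioxide from a 1,3,4-oxadiazol-2(3H)-one to a nitrile imine.

Two bonds have to break, C5-O8 and N9-C2, and the list of bonds to be made between atoms that were apart is empty: every other change is one of order between atoms already joined. The reactant is a five-membered ring that runs from C5 through N6, N9, C2 and O8 and closes back on C5. C5 carries a methyl group and is doubly bonded to N6 inside the ring. N6 carries no substituent. N9 carries a phenyl group and is singly bonded to N6 and to C2. C2 is a carbonyl carbon: it holds an unlabelled oxygen by a double bond and is singly bonded to O8, the ring oxygen, which links C2 to C5.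

Breaking C5-O8 parts the ring oxygen from the carbon that bears the methyl group, and breaking N9-C2 parts the carbonyl carbon from the nitrogen that bears the phenyl group. The ring is thus cut in two places and gives two molecules: one holds C2, O8 and the unlabelled oxygen, the other holds C5, N6 and N9 with the methyl and phenyl groups. In carbon dioxide, C2-O8 rises to a double bond, and O8 is now a terminal oxygen. In the nitrile imine, C5-N6 rises to a triple bond, N6 bears a formal positive charge and N9 a formal negative charge, and the open chain runs from the methyl group through C5, N6 and N9 to the phenyl group.

B3LYP-D3(BJ)/def2-SVP, gas phase, for energies, geometries and harmonic frequencies alike; in this class one molecule passes through the saddle point, and both barriers count from the reactant at its lowest located minimum.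

The energy that vibrations keep at absolute zero, the zero-point energy, differs between starting point and saddle point: that difference is added.

This reaction's barrier: 54.3 kcal/mol in electronic energy, 50.6 kcal/mol with zero-point energy; the correction is -3.7 kcal/mol.

Four in five of 83 counted reactions of the class show a correction from -3.6 kcal/mol to -3.0 kcal/mol, median -3.3 kcal/mol.

For a further reaction of the class: its electronic barrier less 3.3 kcal/mol, margin 0.3 kcal/mol: enough in at least four of five counted reactions.

For this reaction the median correction gives 51.0 kcal/mol, the computed barrier 50.6 kcal/mol: a gap of 0.4 kcal/mol, outside the margin.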